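`CC[C:5]#[N+:2][N-:8]C.N#C/[CH:4]=[CH:1]\C#N>>CC[C:5]1=[N:2][N:8](C)[C@H:1](C#N)[C@@H:4]1C#N`

`C[N-:8][N+:2]#[C:5]C(F)(F)F.N#C/[CH:4]=[CH:1]\C#N>>C[N:8]1[N:2]=[C:5](C(F)(F)F)[C@@H:4](C#N)[C@H:1]1C#N`

One class holds both reactions shown: taken from left to right as drawn, either one is a 1,3-dipolar cycloaddition of a nitrile imine to an alkene.

Same in both: the alkene, with one cyano group on C4 and one on C1, and the methyl group on N8 of the nitrile imine, whose chain runs C5, N2, N8. The left-hand side of each reaction is these two separate molecules. The right-hand side is one molecule, with a five-membered ring made of C5, N2, N8, C1 and C4. Now what differs between the two sides, alike for both reactions. C5-C4 forms and N8-C1 forms, two bonds that the left-hand side lacks. C4-C1 drops to a single bond. C5-N2, drawn triple on the left-hand side, is a double bond on the right-hand side. The formal charges on N2 and N8 are gone as well. The one changed group is the substituent on C5: the ethyl member has an ethyl group there, the trifluoromethyl member a trifluoromethyl group. On the left-hand side that group sits directly on C5, an atom whose bonds change, and on the right-hand side it is still on C5, now a ring atom.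

Which member has the lower, that is the more negative, reaction energy is said only for differences above 1.0 kcal/mol; a reaction energy is, for both members, the difference between the separate, relaxed molecules of the two sides, left-hand side subtracted from right-hand side; the structures of reactants and products were optimised once, at B3LYP-D3(BJ)/def2-SVP, and both levels use them; the four reaction energies are electronic energies, computed for the gas phase. At B3LYP-D3(BJ)/def2-SVP, -60.2 kcal/mol is computed as the reaction energy of the ethyl member, -59.8 kcal/mol as that of the trifluoromethyl member: a difference of 0.4 kcal/mol, too close to call. For the reaction energy at ωB97M-V/def2-TZVP the calculation returns -68.3 kcal/mol for the ethyl member and -65.9 kcal/mol for the trifluoromethyl member; the ethyl member's reaction energy is the lower of the two, by 2.4 kcal/mol. On paper, the trifluoromethyl member's reaction forwards and the ethyl member's backwards add up to an exchange, whose energy is the trifluoromethyl member's reaction energy less the ethyl member's. As the level changes, the ethyl member's reaction energy shifts by -8.1 kcal/mol, the trifluoromethyl member's by -6.1 kcal/mol; with its sign, the difference is +0.4 kcal/mol before and +2.4 kcal/mol after the change, 2.0 kcal/mol apart. The count for this class covers 149 pairs built from 178 reactions: 0.6 kcal/mol is the median size of a difference's change, 5.2 kcal/mol that of a reaction energy's shift; in eight pairs out of ten the change is 1.0 kcal/mol or less; a lower member is named at B3LYP-D3(BJ)/def2-SVP in 101 pairs; at ωB97M-V/def2-TZVP that member stays lower in 83, gives way in 3, and the call is too close in 15; this pair is one of the pairs counted for the class. If a further pair from the class is to be judged, no correction is applied: the difference at B3LYP-D3(BJ)/def2-SVP is taken over at ωB97M-V/def2-TZVP, and eight times out of ten that misses by 1.0 kcal/mol or less; of the 101 ranked pairs the ranking survives in 83; single reaction energies are shifted at least twice as much, 5.2 kcal/mol against 0.6 kcal/mol in the median; the 1.0 kcal/mol reflects how the differences scatter, not how accurate either level is. This pair's own difference changes by 2.0 kcal/mol between the two settings, outside the rule's 1.0 kcal/mol; at B3LYP-D3(BJ)/def2-SVP no lower member can be named, while at ωB97M-V/def2-TZVP the ethyl member lies lower.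

How often such an estimate holds was counted on some computed cases of the class; for further cases it may hold less often.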